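What changes at which atoms when methanol meets this imine, and how high is the barrier?

Start with the groups on the reacting atoms, as drawn: `[CH3:6][OH:7].C/[N:8]=[CH:5]/CCC#N>>[CH2:6]=[O:7].C[NH:8][CH2:5]CCC#N`. The step drawn here, read from left to right, is an uncatalysed transfer of two hydrogens from an alcohol to an imine.

The alcohol is methanol, `[CH3:6][OH:7]`. Its carbon, C6, carries the oxygen O7 and three hydrogens, one of which is named H6. O7 carries one hydrogen, H7. The imine is `C/[N:8]=[CH:5]/CCC#N`. Its carbon C5 and its nitrogen N8 are joined by a double bond. N8 carries a methyl group and no hydrogen. C5 carries one hydrogen and a chain of two methylene groups that ends in a cyano group. Those two methylene groups separate the cyano group from C5, and none of the bonds in that chain changes. The methyl group on N8 and the two unnamed hydrogens on C6 also stay where they are drawn.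

Now take the bonds, one hydrogen at a time. H6 is bonded to C6 on the left of the arrow and to C5 on the right: H6-C6 breaks and H6-C5 forms. H7 is bonded to O7 on the left and to N8 on the right: O7-H7 breaks and H7-N8 forms. So two bonds break and two form, all of them bonds to hydrogen. Between the heavier atoms, C6-O7 rises to a double bond and C5-N8 drops to a single bond. On neither side of the arrow does a bond join C6 to C5 or O7 to N8.

New on the right are formaldehyde, `[CH2:6]=[O:7]`, with its carbon-oxygen double bond, and the secondary amine `C[NH:8][CH2:5]CCC#N`, whose N8 now bears the former H7 and whose C5 now bears the former H6.

Both barriers count from the separated molecules, at B3LYP-D3(BJ)/def2-SVP in the gas phase, with geometries and harmonic frequencies of that level; in this class two molecules meet at the saddle point. The energy that vibrations keep at absolute zero, the zero-point energy, differs between starting point and saddle point: that difference is added. The barrier goes from 20.8 kcal/mol in electronic energy to 19.5 kcal/mol with zero-point energy: by -1.3 kcal/mol. Over 76 counted reactions of the class: a median of -1.3 kcal/mol, -2.0 kcal/mol to -0.7 kcal/mol for four in five. What to try on a further reaction of the class: take off 1.3 kcal/mol, allow a margin of 0.7 kcal/mol; at least four cases in five stayed inside that. Here: 20.8 kcal/mol less 1.3 kcal/mol leaves 19.5 kcal/mol, against 19.5 kcal/mol computed: 0.0 kcal/mol apart, inside the margin.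

How often such an estimate holds was counted on some computed cases of the class; for further cases it may hold less often.

This step's electronic barrier is better taken from ωB97M-V/def2-TZVP, which on the same geometries gives 30.8 kcal/mol.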